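`C[CH:6]([CH3:7])[S@@:8](C)=[N:9]C(=O)c1ccccc1`

A: Sulfur S8 carries a methyl group, the isopropyl group through C6, and the nitrogen N9, which bears a benzoyl group: `C[CH:6]([CH3:7])[S@@:8](C)=[N:9]C(=O)c1ccccc1>>C[CH:6]=[CH2:7].C[S:8][NH:9]C(=O)c1ccccc1`.

B: What has to change as drawn?

A: The step drawn here, read from left to right, is a syn elimination of a sulfilimine over five centres, the nitrogen taking the beta hydrogen, giving an alkene and a sulfenamide. The H7-N9 bond forms, H7-C7 and C6-S8 break, C7-C6 rises to a double bond, and S8-N9 drops to a single bond.

B: What would one expect for the height of the barrier from the structures alone?

A: The forecaster reasoned that N9 should take up a proton better than a sulfoxide oxygen.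

B: Even with the benzoyl group on that nitrogen?

A: The forecaster thought the benzoyl group should draw some lone-pair density off N9 and that N9 should still be the stronger proton acceptor. It reasoned that C6-S8 should already be a weak bond. It assumed that the three hydrogens on C7 should make the syn alignment easy to reach. It concluded that the barrier should lie somewhat under that of the matching sulfoxide elimination.

B: And the balance between the two sides?

A: The forecaster argued that the new H7-N9 bond and the pi bond between C6 and C7 should offset the loss of C6-S8 and H7-C7. It concluded that these terms should roughly cancel and that the step should end near balance, slightly uphill.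

B: Now the calculation. How high is the saddle point?

A: What follows is electronic energy at ωB97M-V/def2-TZVP on geometries from B3LYP-D3(BJ)/def2-SVP in the gas phase, with each barrier counted from the reactant at its lowest located minimum, wherever nothing else is named. The climb comes to a 35.1 kcal/mol barrier at ωB97M-V/def2-TZVP//B3LYP-D3(BJ)/def2-SVP in the gas phase, in electronic energy, above the reactant at its lowest located minimum. The blind forecast of 27.0 kcal/mol for the barrier in electronic energy above the reactant at its lowest located minimum at ωB97M-V/def2-TZVP//B3LYP-D3(BJ)/def2-SVP in the gas phase lies 8.1 kcal/mol under the calculated value.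

B: From where else can the count start?

A: The minimum at the reactant end of the path is a starting point of its own, and from it the calculation counts a 34.5 kcal/mol barrier at ωB97M-V/def2-TZVP//B3LYP-D3(BJ)/def2-SVP in the gas phase, in electronic energy, above the minimum at the reactant end of the path.

B: What do other levels give on the same geometries?

A: On the geometries optimised at B3LYP-D3(BJ)/def2-SVP, the saddle point's and those of the minima on both sides, the barrier in electronic energy above the reactant at its lowest located minimum in the gas phase comes to 24.9 kcal/mol at B3LYP-D3(BJ)/def2-SVP, 27.9 kcal/mol at B3LYP-D3(BJ)/6-31G(d), 30.9 kcal/mol at ωB97X-D/6-311+G(d,p) and 35.1 kcal/mol at ωB97M-V/def2-TZVP.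

B: And against the level of the geometries themselves?

A: With B3LYP-D3(BJ)/def2-SVP as the reference, B3LYP-D3(BJ)/6-31G(d)//B3LYP-D3(BJ)/def2-SVP gives a barrier, counted from the reactant at its lowest located minimum, that is 3.0 kcal/mol higher, in electronic energy in the gas phase. With B3LYP-D3(BJ)/def2-SVP as the reference, ωB97X-D/6-311+G(d,p)//B3LYP-D3(BJ)/def2-SVP gives a barrier, counted from the reactant at its lowest located minimum, that is 6.0 kcal/mol higher, in electronic energy in the gas phase.

B: Where does the step lead?

A: The step has a -1.2 kcal/mol reaction energy at ωB97M-V/def2-TZVP//B3LYP-D3(BJ)/def2-SVP in the gas phase, in electronic energy, between the minima at the two ends of the path. It also has a -6.4 kcal/mol reaction energy at B3LYP-D3(BJ)/def2-SVP in the gas phase, in electronic energy, between the minima at the two ends of the path. The calculation adds a 4.6 kcal/mol reaction energy at ωB97M-V/def2-TZVP//B3LYP-D3(BJ)/def2-SVP in the gas phase, in electronic energy, between the separate, relaxed molecules of the two sides. The blind forecast of 2.0 kcal/mol for the reaction energy in electronic energy between the separate, relaxed molecules of the two sides at ωB97M-V/def2-TZVP//B3LYP-D3(BJ)/def2-SVP in the gas phase lies 2.6 kcal/mol under the calculated value.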